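Let's begin with what you can read off the drawings. Here is the ring, the same in both reactions: `O=c1o[cH:4][c:2](C(F)(F)F)[cH:7][cH:5]1`. The trifluoromethyl group sits on C2, the carbonyl carbon is bonded to C5, and the ring oxygen is bonded to C4. Now the two alkynes. The 4-nitrophenyl member brings `O=[N+]([O-])c1ccc([C:3]#[CH:8])cc1`, and the methoxy member brings `CO[C:3]#[CH:8]`. What differs between them? Only the group on C3, the inner alkyne carbon, while C8 carries a hydrogen in both. You can follow the atoms through the step as drawn for the 4-nitrophenyl member: `O=c1o[cH:4][c:2](C(F)(F)F)[cH:7][cH:5]1.O=[N+]([O-])c1ccc([C:3]#[CH:8])cc1>>O=C1O[C@H:4]2[C:2](C(F)(F)F)=[CH:7][C@@H:5]1[CH:8]=[C:3]2c1ccc([N+](=O)[O-])cc1`. Two bonds form, C5-C8 and C4-C3, so the varied group stands directly on an atom that gains a bond.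

What might you guess from these structures alone? The forecaster reasoned that the carbonyl and the trifluoromethyl group would pull density out of the ring and that it would pair best with an electron-rich alkyne. The forecaster argued that a methoxy group on C3 would donate strongly into the triple bond and raise its filled orbital. The forecaster expected the 4-nitrophenyl group to draw density away through the arene and leave a poor match with the ring. The forecaster concluded that the methoxy member would have the lower barrier and guessed a size for the gap.

Unless something else is named, an energy here is an electronic energy at ωB97M-V/def2-TZVP on geometries from B3LYP-D3(BJ)/def2-SVP in the gas phase, and a barrier is counted from the separated molecules. Take the direction now. The blind forecast that the methoxy member would have the lower barrier holds: the barrier in electronic energy above the separated molecules at ωB97M-V/def2-TZVP//B3LYP-D3(BJ)/def2-SVP in the gas phase for the methoxy member, 21.3 kcal/mol, is lower than that for the 4-nitrophenyl member, 22.6 kcal/mol. The barrier in electronic energy above the separated molecules at ωB97M-V/def2-TZVP//B3LYP-D3(BJ)/def2-SVP in the gas phase of the methoxy member lies 1.3 kcal/mol below that of the 4-nitrophenyl member. And the size? The blind forecast of 5.0 kcal/mol for the gap by which the methoxy member would lie below the other, both barriers taken in electronic energy above the separated molecules at ωB97M-V/def2-TZVP//B3LYP-D3(BJ)/def2-SVP in the gas phase, came out 3.7 kcal/mol too large. One more pair of barriers belongs beside these: the barrier in electronic energy above the separated molecules at B3LYP-D3(BJ)/def2-SVP in the gas phase for the 4-nitrophenyl member, 17.2 kcal/mol, and that for the methoxy member, 17.2 kcal/mol, are about the same.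

Now you look inside each transition state. The charges are IAO charges and the bond orders are of Wiberg's kind, in the IAO basis, at B3LYP-D3(BJ)/def2-SVP. Which bond do you ask about next? Take the one that reaches the varied carbon: the share of its change in bond order that C4-C3 has made at the transition state of the 4-nitrophenyl member, 29%, is smaller than that at the transition state of the methoxy member, 35%. Then comes the bond at the terminal carbon, where the share of its change in bond order that C5-C8 has made at the transition state of the 4-nitrophenyl member, 42%, is larger than that at the transition state of the methoxy member, 29%. The transition state is early in both members.

Where does each step end? The reaction energy in electronic energy between the separate, relaxed molecules of the two sides at ωB97M-V/def2-TZVP//B3LYP-D3(BJ)/def2-SVP in the gas phase for the 4-nitrophenyl member, -40.0 kcal/mol, is higher than that for the methoxy member, -50.7 kcal/mol.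

Finally, turn to the reacting atoms. On the ring, the two members are about the same in the charge on C5 and the charge on C4, all at the transition state. On the alkyne, the charge on C3 at the transition state of the methoxy member, 0.14 e, is more positive than that at the transition state of the 4-nitrophenyl member, -0.03 e. At the terminal carbon, the charge on C8 at the transition state of the methoxy member, -0.29 e, is more negative than that at the transition state of the 4-nitrophenyl member, -0.18 e. Does the charge on C8 go along with the barrier here?

In this pair the lower barrier in electronic energy above the separated molecules at ωB97M-V/def2-TZVP//B3LYP-D3(BJ)/def2-SVP in the gas phase goes with the more negative charge on C8 at the transition state.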